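Which bonds have to be made and broken in `N#CC[C:2](CC#N)=[S+:8][O-:3].C[C:1]#[C:4]Br>>C[C:1]1=[C:4](Br)[O:3][S:8][C:2]1(CC#N)CC#N`, and what sits at the atoms that carry them?

As drawn, from left to right, this step is a 1,3-dipolar cycloaddition of a sulfine (a thiocarbonyl oxide) to an alkyne.

Two bonds form, C2-C1 and O3-C4, and each joins one molecule to the other. As drawn, no bond breaks outright. In the sulfine `N#CC[C:2](CC#N)=[S+:8][O-:3]`, C2 is double-bonded to S8, and S8 is bonded to O3; S8 has a formal positive charge and O3 a formal negative charge. C2 also bears two cyanomethyl groups. In the alkyne `C[C:1]#[C:4]Br`, a triple bond joins C1 and C4; C1 bears a methyl group and C4 a bromine atom. C2-S8 drops to a single bond. C1-C4 is a double bond in the product `C[C:1]1=[C:4](Br)[O:3][S:8][C:2]1(CC#N)CC#N`. The new bond at C1 links the carbon bearing the methyl group to C2, and the new bond at C4 puts O3 and bromine on the same carbon. The product is a five-membered ring of C1, C4, O3, S8 and C2, with no formal charge on S8 or O3. In it, C2 carries four single bonds: to S8, to C1 and to the two methylene carbons.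

A barrier is counted from the separated molecules; the level is B3LYP-D3(BJ)/def2-SVP throughout, and the kind of energy is electronic; every structure stays as optimised in the gas phase; a solvent model changes the energy alone.

This step has a barrier of 15.4 kcal/mol in the gas phase and one of 17.1 kcal/mol in a conductor-like polarizable continuum model of toluene: the change of medium shifts the barrier by +1.7 kcal/mol.

In the class as counted, 695 steps, this change of medium moves the barrier by +1.7 kcal/mol in the median; +0.9 kcal/mol to +2.3 kcal/mol covers eight of ten steps; this step belongs to those counted and lies within that span.

As for a further step of this class, its barrier in the gas phase plus 1.7 kcal/mol stands for the one in the conductor-like model of toluene; the margin that goes with the estimate is 0.8 kcal/mol, the span's greatest distance from the median; the margin takes up the spread of the shift: how near a continuum model comes to a real solvent is another matter.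

For the step at hand, 15.4 kcal/mol plus 1.7 kcal/mol gives 17.1 kcal/mol, the very value computed in the conductor-like model of toluene, to the tenth; without the 1.7 kcal/mol of the rule the gap is 1.7 kcal/mol. The def2-SVP basis is too small for the bonds of oxidised sulfur. With the geometries unchanged, a better level, ωB97M-V/def2-TZVP, gives this step a gas-phase barrier of 25.6 kcal/mol.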